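The question is this: for the step `C(n1c2c(cc(cc2)NC(=O)NC(C)(C)C)nc1SCc1c([cH:3][cH:8][c:7]([N+]([O-])=O)c1)OC)c1ncccc1.[CH3:1]>>O=[N+]([C:7]1C=C(C(OC)=[CH:3][C@@H:8]1[CH3:1])CSc1n(Cc2ccccn2)c2c(n1)cc(cc2)NC(=O)NC(C)(C)C)[O-]`, how high is the barrier and how long is C8-C1 in the transition structure? What the forecaster could see were the structures and the bonds that change; what it could not see was any number from the calculation. The change drawn is an addition of a small carbon radical to a carbon of a six-membered aromatic ring. In the substrate C7 bears the nitro group and C8, its neighbour in the ring, bears hydrogen. In the product C8 also carries the methyl carbon C1. C8-C1 is the one bond that forms, and no bond breaks. C8-C7 and C3-C8 are drawn as single bonds in the product.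

The forecaster expected a clearly energy-releasing step, with the forming sigma bond paying for the partial loss of aromatic character in the ring. It reasoned that attack at C8 would put unpaired spin on C7. It reasoned that this spin should delocalise into the nitro group as the main stabilising feature. The forecaster judged that a mildly nucleophilic methyl radical should get further polar help from the electron-poor ring. The forecaster reasoned that the methoxy group should do little to deactivate C8 because it stands meta to that carbon. The distant benzimidazole portion was expected to have little direct effect. The nitro stabilisation should lower the barrier relative to an unsubstituted ring. The forecaster reasoned that a clearly exothermic step should have an early transition state with a long forming bond. It reasoned that a low barrier should keep C8-C1 long at that point.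

Counting starts at the isolated molecules, in gas-phase electronic energy. OrbMol v2 (a neural network potential) supplied both geometries and energies. On the height of the step, the computation gives a barrier of 5.6 kcal/mol; the blind forecast of 6.5 kcal/mol for the barrier was 0.9 kcal/mol too high. The step comes with a -20.1 kcal/mol reaction energy, between the separate, relaxed molecules of the two sides. The path was traced from a single starting conformer.

The ring bonds at C8 are the next question: the optimised structures have C8-C7 measuring 1.38 Å at the start of the path and C3-C8 at 1.39 Å at the reactant end of the path. Next come C8-C7 at 1.40 Å in the transition structure and C3-C8 at 1.41 Å in the transition state. Then come C8-C7 at 1.49 Å at the path's product end and C3-C8 at 1.50 Å at the product end of the path. For the new bond, the computed structures give C8-C1 measuring 1.55 Å at the end of the path. Beside it stands C8-C1 at 2.24 Å in the transition state; the forecast of 2.27 Å for C8-C1 turned out 0.03 Å too long. The potential imitates ωB97M-V/def2-TZVPD. One shift fitted to DFT on steps of this kind raised the energy of the separated reactants by four tenths of a kcal/mol.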